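Let us read the drawing of `[H]/N=C(/N)[NH:1][O:6][CH2:5]C` atom by atom. N1 carries one hydrogen, the carbon of the guanidine unit, and O6. O6 in turn holds C5, a methylene carbon whose only other heavy neighbour is a methyl group. The guanidine carbon bears an amino group and an imine nitrogen besides N1. In the product, `[H]/N=C(/N)[N@H+:1]([O-:6])[CH2:5]C`, the nitrogen-oxygen bond is still drawn, the ethyl group sits on N1, and the drawing puts a formal positive charge on N1 and a formal negative charge on O6.

Two bonds change between the two drawings. C5-N1 forms. C5-O6 breaks. N1 and O6 are bonded to each other, so at the saddle point the three reacting atoms make a three-membered ring.

What would one say from the structures alone? The forecaster reasoned that a saturated carbon bridging two neighbouring heteroatoms should be electronically disfavoured. It reasoned that a primary carbon would have nothing on it to support cationic or radical character at the bridging position. The forecaster judged that the guanidine part could share some positive character on N1, but it thought that this would leave the cost of separating charge in place. From this it expected a demanding barrier. The forecaster also held that the product should lie above the reactant, so it expected a saddle point shaped like the product. Both partial bonds were expected to be stretched to nearly equal lengths, with the carbon-oxygen one guessed to be the longer and the further along.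

Now the geometry of the three-membered ring. The calculation gives 1.94 Å for C5-N1 and 1.97 Å for C5-O6 at the transition state. On the forming bond, the forecast of 1.95 Å for C5-N1 came out 0.01 Å too long, which counts as a hit. On the breaking bond, the forecast of 2.02 Å for C5-O6 came out 0.05 Å too long, which counts as a hit.

Lengths of two different kinds of bond are awkward to set side by side, and bond orders serve us here; the bond orders are of Wiberg's kind, in the IAO basis and the charges are IAO charges, at B3LYP-D3(BJ)/def2-SVP on the data set's geometries. The calculation gives C5-N1 with a bond order of 0.40 at the transition state and C5-O6 with a bond order of 0.36. On how far each has come: C5-N1 has made 43% of its change in bond order, and C5-O6 has made 66% of its change in bond order. On which of the two is further along: the blind forecast that C5-O6 would be further along than C5-N1 at the transition state holds: at the transition state, C5-N1 is less advanced than C5-O6. As for where the saddle point lies between the two sides, on average the two forming and breaking bonds stand at 54% of their change in bond order at the transition state, and this is a central transition state.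

Where does the charge sit in this ring? The calculation puts a charge of -0.58 e on O6 at the transition state, next to a charge of -0.13 e on N1 and a charge of 0.02 e on C5.

Only now do we ask how high all this lies. A word on convention: what follows is electronic energy at B3LYP-D3/TZVP in the gas phase wherever nothing else is named, with each barrier counted from the reactant as the data set optimised it on its own. The energies are the RGD1 data set's own, at B3LYP-D3/TZVP; the set assigned the saddle point to this reaction with a trained classifier and reports no path followed from it at a DFT level; bond orders and charges are ours, at B3LYP-D3(BJ)/def2-SVP on the data set's geometries. For the forward step the calculation gives a barrier of 71.6 kcal/mol in electronic energy at B3LYP-D3/TZVP in the gas phase (above the reactant as the data set optimised it on its own). On that number, the blind forecast of 52.0 kcal/mol for the barrier in electronic energy at B3LYP-D3/TZVP in the gas phase (above the reactant as the data set optimised it on its own) came out 19.6 kcal/mol too low. How do the two sides compare? The calculation gives a reaction energy of 15.5 kcal/mol in electronic energy at B3LYP-D3/TZVP in the gas phase (between the molecules of the two sides, each as the data set optimised it on its own). For the way back, from the ethyl group on N1 to the ethyl group on O6, the calculation gives a reverse barrier of 56.1 kcal/mol in electronic energy at B3LYP-D3/TZVP in the gas phase (above the product as the data set optimised it on its own).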